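In `C[C:11]1=[CH:4][C@@H:3]2[C:2](=O)[O:8][C@H:5]1[CH:10]=[C:6]2c1ccc([N+](=O)[O-])cc1>>C[c:11]1[cH:4][cH:3][c:6](-c2ccc([N+](=O)[O-])cc2)[cH:10][cH:5]1.O=[C:2]=[O:8]`, the bridgehead carbons C3 and C5 each carry one hydrogen and are joined by three two-atom bridges: C4 and C11, C6 and C10, and the ester unit of C2 and O8. The step drawn here, read from left to right, is a retro-Diels-Alder loss of carbon dioxide from the bicyclic adduct of a 2-pyrone and an alkyne. Next to C3 stands C6, which bears the para-nitrophenyl group, and next to C5 stands C11, which bears the methyl group. C4 and C10 each carry one hydrogen. C2 is the carbonyl carbon and is bonded to C3, while O8 is the ester oxygen and is bonded to C5. The left side is one molecule, the bicyclic lactone `C[C:11]1=[CH:4][C@@H:3]2[C:2](=O)[O:8][C@H:5]1[CH:10]=[C:6]2c1ccc([N+](=O)[O-])cc1`. The right side has two molecules: the biphenyl `C[c:11]1[cH:4][cH:3][c:6](-c2ccc([N+](=O)[O-])cc2)[cH:10][cH:5]1`, with a methyl group on one ring and a nitro group on the other, and carbon dioxide, `O=[C:2]=[O:8]`. C3-C2 breaks and C5-O8 breaks, and both bonds are gone on the product side. No pair of atoms that is unbonded in the reactant is bonded in the products. O8-C2, a single bond in the reactant, gains double-bond character in carbon dioxide. C3-C4, C3-C6, C11-C5 and C5-C10, drawn as single bonds in the reactant, are bonds of a new benzene ring in the biphenyl. C4-C11 and C6-C10, drawn as double bonds in the reactant, belong to that same ring. C6 and C11 stand para to each other in it, with the nitrophenyl ring on C6 and the methyl group on C11. Both levels are run on one set of geometries, from B3LYP-D3(BJ)/def2-SVP; reaction energies are differences between the separate, relaxed molecules of the two sides; all energies are electronic energies in the gas phase. For this step the calculation gives a reaction energy of -44.7 kcal/mol at M06-2X/def2-TZVP and of -42.2 kcal/mol at ωB97M-V/def2-TZVP; the shift is +2.5 kcal/mol. Within the class, over 367 counted steps, the shift has its median at +2.7 kcal/mol; +2.4 kcal/mol to +3.2 kcal/mol holds eight of ten; among those counted, this step lies inside that span. For a further step of this class, its reaction energy at M06-2X/def2-TZVP plus 2.7 kcal/mol stands for the one at ωB97M-V/def2-TZVP; 0.5 kcal/mol is the margin, that span's farthest reach from its median; what the margin covers is the shift's spread among the counted steps, not the error of either level. On this step: -44.7 kcal/mol plus 2.7 kcal/mol gives -42.0 kcal/mol; at ωB97M-V/def2-TZVP the calculation gives -42.2 kcal/mol; the difference, 0.2 kcal/mol, is inside the margin.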